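What has to be made and broken in `CO[c:5]1[cH:7][cH:3]o[cH:1]1.CN(C)C(=O)C[CH:6]=[O:4]>>CO[C:5]1=[CH:7][C@H:3]2O[C@@H:1]1[O:4][C@@H:6]2CC(=O)N(C)C`? Two bonds form. C3-C6 joins the ring carbon C3 of `CO[c:5]1[cH:7][cH:3]o[cH:1]1` to the aldehyde carbon C6 of `CN(C)C(=O)C[CH:6]=[O:4]`, and C1-O4 joins the ring carbon C1 to the aldehyde oxygen. The other changes can be read from the drawing: C6-O4 drops to a single bond, C3-C7 and C5-C1 each drop to a single bond, and C7-C5 rises to a double bond. The methoxy group stays on C5, and the ring oxygen stays bonded to C1 and C3, bridging them in `COC1=C[C@H]2O[C@@H]1O[C@@H]2CC(=O)N(C)C`.

The step drawn here, read from left to right, is a hetero-Diels-Alder reaction of a diene with a heterodienophile.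

The saddle point and the minima on both sides were optimised at B3LYP-D3(BJ)/def2-SVP in the gas phase. At that saddle point the reacting atoms form a ring of six atoms, and the shape is exo. Each other level here is a single point on those geometries. What must a careful reader know? How high is the barrier at the geometry's own level, what does each other level assign to the same saddle point, and how far apart do those numbers lie?

Energies are given in electronic energy at B3LYP-D3(BJ)/def2-SVP in the gas phase and a barrier is counted from the separated molecules, unless something else is named. For the geometry's own level, the calculation arrives at a 19.5 kcal/mol barrier at B3LYP-D3(BJ)/def2-SVP in the gas phase, in electronic energy, above the separated molecules. The first single point gives the saddle point a 26.6 kcal/mol barrier at B3LYP/6-31G(d)//B3LYP-D3(BJ)/def2-SVP in the gas phase, in electronic energy, above the separated molecules. The second assigns it a 23.7 kcal/mol barrier at ωB97X-D/6-311+G(d,p)//B3LYP-D3(BJ)/def2-SVP in the gas phase, in electronic energy, above the separated molecules.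

Now the two ends of the step: what separates reactants and product at each level? The geometry's own level yields a reaction energy of -2.2 kcal/mol at B3LYP-D3(BJ)/def2-SVP in the gas phase, in electronic energy, between the separate, relaxed molecules of the two sides. From the first single point comes a reaction energy of 3.9 kcal/mol at B3LYP/6-31G(d)//B3LYP-D3(BJ)/def2-SVP in the gas phase, in electronic energy, between the separate, relaxed molecules of the two sides. The second brings a reaction energy of -3.2 kcal/mol at ωB97X-D/6-311+G(d,p)//B3LYP-D3(BJ)/def2-SVP in the gas phase, in electronic energy, between the separate, relaxed molecules of the two sides.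

One question remains: what separates each barrier from the barrier at the geometry's own level? With B3LYP-D3(BJ)/def2-SVP as the reference, B3LYP/6-31G(d)//B3LYP-D3(BJ)/def2-SVP gives a barrier, counted from the separated molecules, that is 7.1 kcal/mol higher, in electronic energy in the gas phase. And for the second single point? With B3LYP-D3(BJ)/def2-SVP as the reference, ωB97X-D/6-311+G(d,p)//B3LYP-D3(BJ)/def2-SVP gives a barrier, counted from the separated molecules, that is 4.2 kcal/mol higher, in electronic energy in the gas phase.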